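Notes on the epoxide plus ethylene step. Start with what is drawn in `[CH3:3][C:9]1(C(N)=O)O[CH:4]1O`: a three-membered ring of C9, C4 and one oxygen. C9 carries a methyl group, C3, and the primary amide group; C4 carries a hydroxyl group and one hydrogen. The partner is ethylene, `[CH2:1]=[CH2:2]`, with C1 and C2 as its two carbons.

Now the product, `[CH2:3]=[C:9](O[CH:4](O)[CH2:2][CH3:1])C(N)=O`. The ring is gone: C4-C9 breaks, and the oxygen stays on both C4 and C9. C4-C2 forms, so the two ethylene carbons end up as an ethyl group on C4. C3-H3 breaks and C1-H3 forms, which carries H3 from the methyl group to C1. C9-C3 rises to a double bond, and C2-C1 drops to a single bond. Two bonds form and two break in the same step. At the saddle point the reacting atoms form a ring of six atoms: C1, C2, C4, C9, C3 and H3.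

The saddle point and the minima on both sides were optimised at B3LYP-D3(BJ)/def2-SVP, and each other level here is a single point on those geometries. Two questions are open: how high is the saddle point above the two separated molecules, and how far does that number differ from level to level?

The level is B3LYP-D3(BJ)/def2-SVP in the gas phase and the energies are given in electronic energy, unless something else is named; a barrier is counted from the separated molecules. Start with the level of the geometries, where the step carries a barrier of 58.0 kcal/mol in electronic energy above the separated molecules at B3LYP-D3(BJ)/def2-SVP in the gas phase.

What does the dispersion term contribute to this barrier? At B3LYP-D3(BJ)/def2-SVP, in electronic energy, the D3(BJ) dispersion term lowers the barrier, counted from the separated molecules, by 6.4 kcal/mol. With that term left out and the basis set kept, the step has a barrier of 64.4 kcal/mol in electronic energy above the separated molecules at B3LYP/def2-SVP//B3LYP-D3(BJ)/def2-SVP in the gas phase.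

Now come two levels that differ from the geometry's own in both functional and basis set. The first brings a barrier of 64.4 kcal/mol in electronic energy above the separated molecules at M06-2X/def2-TZVP//B3LYP-D3(BJ)/def2-SVP in the gas phase. As a shift, going from B3LYP-D3(BJ)/def2-SVP to M06-2X/def2-TZVP//B3LYP-D3(BJ)/def2-SVP, in electronic energy in the gas phase, raises the barrier, counted from the separated molecules, by 6.4 kcal/mol.

The second brings a barrier of 66.5 kcal/mol in electronic energy above the separated molecules at ωB97M-V/def2-TZVP//B3LYP-D3(BJ)/def2-SVP in the gas phase. As a shift, going from B3LYP-D3(BJ)/def2-SVP to ωB97M-V/def2-TZVP//B3LYP-D3(BJ)/def2-SVP, in electronic energy in the gas phase, raises the barrier, counted from the separated molecules, by 8.5 kcal/mol.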